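Question: how does the ethyl group of `[CH2-]N(CC)C(O)=C=[OH+]` travel from nitrogen to carbon, where on the path does the transition state lie, and how high is the barrier?

Start at the reactant end, with every bond as drawn. In the labelled structure `[CH2-][N:5](C(O)=[C:1]=[OH+])[CH2:2]C`, the nitrogen N5 carries three carbon substituents. One is an anionic methylene group. One is the ethyl group, attached through its methylene carbon C2. The third is a carbon that bears a hydroxyl group and is doubly bonded to C1. C1 in turn is doubly bonded to a protonated oxygen, so the drawing shows a formal negative charge on the methylene carbon and a formal positive charge on that oxygen. The molecule as a whole is neutral.

The product is `C=[N:5]/C(O)=[C:1](/O)[CH2:2]C`. Here the ethyl group stands on C1, the former anionic carbon is drawn as the end of a double bond to N5, and both oxygens are drawn as hydroxyl groups on a carbon-carbon double bond. Reading one drawing against the other, two bonds are at stake: C2-N5 breaks and C2-C1 forms. C2 moves from N5 past the hydroxyl-bearing carbon to C1, and the whole reaction is `[CH2-][N:5](C(O)=[C:1]=[OH+])[CH2:2]C>>C=[N:5]/C(O)=[C:1](/O)[CH2:2]C`.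

Three things are open. Where does the transition state lie within the stretch in which these two bonds change? How do the two bonds stand against each other there? How high is the climb?

Two conventions are needed for the answer. For the energies, barriers are counted from the minimum at the reactant end of the path; unless something else is named they are given in electronic energy, in the gas phase, at B3LYP-D3(BJ)/def2-SVP. For the bonds, the bond orders are of Wiberg's kind, in the IAO basis and the charges are IAO charges.

Now follow C2 away from the reactant end and look at its two contacts, the one to N5 and the one to C1, at the top of the profile. According to the calculation, the transition state comes at 39% of the stretch of the path in which the bonds change. At that place on the path, 39% into the stretch of the path in which the bonds change, the electronic energy at B3LYP-D3(BJ)/def2-SVP in the gas phase stands at 42.0 kcal/mol above the minimum at the reactant end of the path; C2-C1 is 2.39 Å long (bond order 0.39), C2-N5 is 2.11 Å long (0.37). As to the position of this saddle point, judged by how far the bond changes have come, the transition state is central. As to the two bonds, at the transition state, C2-N5 is further along than C2-C1. On the shape of the whole event, along the path the bonds change in one stage.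

The height of the climb is then a barrier in electronic energy above the minimum at the reactant end of the path at B3LYP-D3(BJ)/def2-SVP in the gas phase that comes to 42.0 kcal/mol. A single-point energy on the same geometries yields a barrier in electronic energy above the minimum at the reactant end of the path at ωB97M-V/def2-TZVP//B3LYP-D3(BJ)/def2-SVP in the gas phase that comes to 46.2 kcal/mol.

What remains is the product side. The thing to look at is again C2, now with its distance to C1 and what is left of its contact to N5, close to the end of the stretch. There, 97% into the stretch of the path in which the bonds change, the electronic energy at B3LYP-D3(BJ)/def2-SVP in the gas phase stands at 16.2 kcal/mol below the minimum at the reactant end of the path; C2-C1 is 1.85 Å long (bond order 0.91), C2-N5 is 2.48 Å long (0.02).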